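`FC(F)[C@@H:7]1[CH:2]=[CH:6][CH2:5]1>>FC(F)/[CH:7]=[CH:2]/[CH:6]=[CH2:5]`
`CC(C)(C)O[C@H:7]1[CH:2]=[CH:6][CH2:5]1>>CC(C)(C)O/[CH:7]=[CH:2]/[CH:6]=[CH2:5]`

Read from left to right, both reactions drawn here are of one class: each is an electrocyclic ring opening of a cyclobutene.

One change between the two structures: the group on C7, a difluoromethyl group in the difluoromethyl member and a tert-butoxy group in the tert-butoxy member. The difluoromethyl group is attached through its carbon, which carries two fluorines; the tert-butoxy group is attached through oxygen. Each reactant is a cyclobutene with one substituent: a ring of four carbons with one double bond. Ring atoms, same in both: C7 carries the group and one hydrogen, C2 and C6 are the alkene carbons, C5 is the methylene. Bond changes, also the same in both: C7-C5 breaks. As drawn, no bond forms. C7-C2 rises to a double bond, C6-C5 rises to a double bond, and C2-C6 drops to a single bond. The varied group sits directly on C7, one end of the breaking bond. Products: open-chain dienes, with C5 as the methylene end and the group on C7 at the opposite end.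

Both members' barriers are counted from the reactant at its lowest located minimum; the numbers compared are barriers at B3LYP-D3(BJ)/def2-SVP in the gas phase; a gap is called only where it is larger than 1.0 kcal/mol; one set of geometries, from B3LYP-D3(BJ)/def2-SVP, serves both kinds of energy, and the harmonic frequencies come from there too; the free energies are for 298.15 K, each molecule taken as an ideal gas at 1 atm.

In electronic energy the calculation gives 35.7 kcal/mol for the difluoromethyl member and 23.4 kcal/mol for the tert-butoxy member; between the two lies a gap of 12.3 kcal/mol, the tert-butoxy member being the lower.

For the difluoromethyl member the barrier in free energy is 33.0 kcal/mol, for the tert-butoxy member it is 21.6 kcal/mol; the gap is 11.4 kcal/mol, and the lower barrier is the tert-butoxy member's.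

Between electronic energy and free energy the two barriers move by -2.7 kcal/mol (the difluoromethyl member) and -1.8 kcal/mol (the tert-butoxy member): the gap (the tert-butoxy member's barrier less the difluoromethyl member's) goes from -12.3 kcal/mol to -11.4 kcal/mol and so moves by 0.9 kcal/mol.

Taking the counted pairs of the class together, 177 pairs of 120 reactions, a gap moves by 0.4 kcal/mol in the median where a barrier moves by 1.7 kcal/mol (sizes alone), and by 0.7 kcal/mol or less in eight pairs of ten; 110 of the pairs have a gap that is called in electronic energy: in free energy the order is kept in 100 of these, turned round in none and too close to call in 10; the count takes in this pair too.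

As for a further pair of this class, the gap in electronic energy stands for the gap in free energy, give or take 0.7 kcal/mol in eight cases of ten; a barrier by itself moves by 1.7 kcal/mol in the median, at least twice as far as a gap (0.4 kcal/mol); what is counted is what the change of the kind of energy does to a pair's gap, not the error of the harmonic treatment.

For this pair the gap's move is 0.9 kcal/mol: beyond the 0.7 kcal/mol that covers eight cases of ten; the order of the two holds, with the tert-butoxy member the lower in electronic energy as in free energy.

How often such an estimate holds was counted on some computed cases of the class; for further cases it may hold less often.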